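Seeing `C1CC1[NH2+:9][BH3-:3].C[C@H](CC#N)[CH:4]=[O:2]>>C1CC1[NH:9][BH2:3].C[C@H](CC#N)[CH2:4][OH:2]`, the forecaster thought of H3 passing as a hydride from B3 to C4 and of H9 passing as a proton from N9 to O2. As drawn, from left to right, this step is a transfer of two hydrogens from an amine borane to a carbonyl group. Partner A is `[BH3-:3][NH2+:9]C1CC1`, which bears H3, B3, H9 and N9, and partner B is `C[C@@H]([CH:4]=[O:2])CC#N`, which bears O2 and C4. Partner A has a cyclopropyl group on N9. Partner B has a methyl group and a methylene carrying the cyano group on the carbon beside C4.

What can these groups do to the barrier? The forecaster reasoned that the cyclopropyl group would change the boron hydrogens and the nitrogen protons only slightly and that these effects should roughly cancel. The forecaster judged that the aldehyde would be ordinary and unactivated. The forecaster expected a barrier typical of an amine borane with a simple aldehyde. And the bonds at the saddle point? The forecaster reasoned that O2 would accept H9 only once the incoming hydride had put charge on it. B3-H3 should therefore be substantially stretched at the transition state, and H9-N9 should only be starting to lengthen. The forecaster concluded from these two shifts that the transition state would be central.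

What has to be established next is that such a saddle point exists. The calculation locates one with a single imaginary frequency of 410i cm-1. Which bonds carry that motion? H3-C4 makes up 45% of the stretching of the four forming and breaking bonds in the imaginary mode, and H9-O2 makes up 29% of the stretching of the four forming and breaking bonds in the imaginary mode.

Before a height can be named, its terms must be fixed: unless something else is named, barriers are counted from the complex of the two partners and given in electronic energy, in the gas phase, at ωB97M-V/def2-TZVP//B3LYP-D3(BJ)/def2-SVP. How high is the climb, and does the answer hang on the method? Keeping the structures of the saddle point and of the minima on both sides as B3LYP-D3(BJ)/def2-SVP gave them, the barrier in electronic energy above the complex of the two partners in the gas phase is 8.0 kcal/mol at B3LYP-D3(BJ)/def2-SVP, 10.0 kcal/mol at B3LYP-D3(BJ)/6-31G(d), 11.2 kcal/mol at M06-2X/6-31G(d), 10.5 kcal/mol at M06-2X/def2-TZVP and 12.4 kcal/mol at ωB97M-V/def2-TZVP. The blind forecast of 22.0 kcal/mol for the barrier in electronic energy above the complex of the two partners at ωB97M-V/def2-TZVP//B3LYP-D3(BJ)/def2-SVP in the gas phase was 9.6 kcal/mol too high. The step as a whole comes with a -18.8 kcal/mol reaction energy between the minima at the two ends of the path, in electronic energy at ωB97M-V/def2-TZVP//B3LYP-D3(BJ)/def2-SVP in the gas phase.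

What does reaching the saddle point cost each partner? The electronic distortion energy of partner A at B3LYP-D3(BJ)/def2-SVP in the gas phase, 18.5 kcal/mol, is larger than that of partner B, 17.4 kcal/mol. The same structure holds an electronic interaction energy of -42.9 kcal/mol between the two distorted partners at the transition state at B3LYP-D3(BJ)/def2-SVP in the gas phase. Which pair of orbitals faces the partners across the smaller distance in energy? The gap from the HOMO of partner B to the LUMO of partner A at B3LYP-D3(BJ)/def2-SVP, 8.1 eV, is larger than the gap from the HOMO of partner A to the LUMO of partner B at B3LYP-D3(BJ)/def2-SVP, 6.0 eV.

Now the bond that H3 must leave. The optimised structures have B3-H3 measuring 1.23 Å at the reactant end of the path and B3-H3 measuring 1.38 Å at the transition state. The forecast of 1.40 Å for B3-H3 was 0.02 Å too long, which counts as a hit. On the nitrogen side, the path carries H9-N9 measuring 1.03 Å at the reactant end of the path and H9-N9 measuring 1.11 Å at the transition state. The forecast of 1.10 Å for H9-N9 was 0.01 Å too short, which counts as a hit. What of the new bonds? The saddle point also has H9-O2 measuring 1.46 Å and H3-C4 measuring 1.35 Å, and the product end has H9-O2 measuring 0.97 Å at the product end of the path and H3-C4 measuring 1.10 Å.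

Lengths of different bonds need a common scale, and here it is this: the bond orders are of Wiberg's kind, in the IAO basis and the charges are IAO charges, at B3LYP-D3(BJ)/def2-SVP. How far has each bond come? B3-H3 has covered 51% of the way to its product bond order at the transition state, and H3-C4 has covered 48% of the way to its product bond order. For the two bonds to H9, H9-O2 has covered 26% of the way to its product bond order, and H9-N9 has covered 25% of the way to its product bond order. The four forming and breaking bonds have made 37% of their change in bond order on average. The blind forecast that the transition state would be central does not hold: the transition state is early.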